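`C[C:7](=[O:1])[N:4](c1ccc(C(F)(F)F)cc1)[SiH3:2]`

Take a look at the nitrogen, everyone. N4 carries three groups: a silyl group, Si2, with its three hydrogens; a phenyl ring with a trifluoromethyl group in the para position; and the carbonyl carbon C7. That carbon holds a methyl group and a double bond to O1, and O1 has no other partner. So the silicon and the oxygen sit on the two ends of the same N4-C7 link.

Here is the reaction as drawn: `C[C:7](=[O:1])[N:4](c1ccc(C(F)(F)F)cc1)[SiH3:2]>>C/[C:7]([O:1][SiH3:2])=[N:4]\c1ccc(C(F)(F)F)cc1`. As drawn, from left to right, this step is a 1,3-shift of a silyl group from nitrogen to oxygen. Read the two sides against each other and you can list the changes yourself. Si2-O1 forms and Si2-N4 breaks. N4-C7 rises to a double bond, and C7-O1 drops to a single bond.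

So what do you want to know? How high is the barrier, and what does "the barrier" mean when one saddle point can be quoted as several numbers? From where do you count? What does a change of level do to the number, and what does a solvent do?

Let us settle the terms: the level is ωB97M-V/def2-TZVP//B3LYP-D3(BJ)/def2-SVP in the gas phase and the energies are given in electronic energy, unless something else is named; a barrier is counted from the reactant at its lowest located minimum. How high is the saddle point, then? The step has a 10.3 kcal/mol barrier in electronic energy above the reactant at its lowest located minimum at ωB97M-V/def2-TZVP//B3LYP-D3(BJ)/def2-SVP in the gas phase. Is there a second starting point? Yes: you can also quote a 10.3 kcal/mol barrier in electronic energy above the minimum at the reactant end of the path at ωB97M-V/def2-TZVP//B3LYP-D3(BJ)/def2-SVP in the gas phase.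

Now turn to the level of theory. Keeping the structures of the saddle point and of the minima on both sides as B3LYP-D3(BJ)/def2-SVP gave them, the barrier in electronic energy above the reactant at its lowest located minimum in the gas phase is 11.8 kcal/mol at B3LYP-D3(BJ)/def2-SVP, 9.6 kcal/mol at B3LYP/6-31G(d), 13.4 kcal/mol at M06-2X/6-311+G(d,p), 13.6 kcal/mol at ωB97X-D/6-311+G(d,p) and 10.3 kcal/mol at ωB97M-V/def2-TZVP. Take them one at a time against the level that supplied the geometries. Set against B3LYP-D3(BJ)/def2-SVP, B3LYP/6-31G(d)//B3LYP-D3(BJ)/def2-SVP lowers the barrier, counted from the reactant at its lowest located minimum, by 2.2 kcal/mol, both in electronic energy in the gas phase. Next, set against B3LYP-D3(BJ)/def2-SVP, M06-2X/6-311+G(d,p)//B3LYP-D3(BJ)/def2-SVP raises the barrier, counted from the reactant at its lowest located minimum, by 1.5 kcal/mol, both in electronic energy in the gas phase. And set against B3LYP-D3(BJ)/def2-SVP, ωB97X-D/6-311+G(d,p)//B3LYP-D3(BJ)/def2-SVP raises the barrier, counted from the reactant at its lowest located minimum, by 1.8 kcal/mol, both in electronic energy in the gas phase.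

What about a solvent around the molecule? Going from the gas phase to a conductor-like polarizable continuum model of toluene at B3LYP-D3(BJ)/def2-SVP, in electronic energy, moves the barrier, counted from the reactant at its lowest located minimum, by 0.1 kcal/mol, which counts as about the same. Stay with that solvent: going from the gas phase to the SMD (solvation model based on density) continuum model of toluene at B3LYP-D3(BJ)/def2-SVP, in electronic energy, moves the barrier, counted from the reactant at its lowest located minimum, by 0.3 kcal/mol, which counts as about the same. Now take the other solvent: going from the gas phase to a conductor-like polarizable continuum model of acetonitrile at B3LYP-D3(BJ)/def2-SVP, in electronic energy, moves the barrier, counted from the reactant at its lowest located minimum, by 0.2 kcal/mol, which counts as about the same. Its second model completes the set: going from the gas phase to the SMD (solvation model based on density) continuum model of acetonitrile at B3LYP-D3(BJ)/def2-SVP, in electronic energy, moves the barrier, counted from the reactant at its lowest located minimum, by 0.5 kcal/mol, which counts as about the same.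

Where does the step lead? The step has a reaction energy of 1.7 kcal/mol in electronic energy between the minima at the two ends of the path at B3LYP-D3(BJ)/def2-SVP in the gas phase. It also has a reaction energy of 0.3 kcal/mol in electronic energy between the minima at the two ends of the path at ωB97M-V/def2-TZVP//B3LYP-D3(BJ)/def2-SVP in the gas phase.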